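Which bonds, named by their atom labels, have to be made and broken in `C[CH2:5][CH2:3][C:4](N)(O)[CH3:7]>>N[C:4](O)=[CH2:7].C[CH:5]=[CH2:3].[H][H]`? What changes in this step is this: a hydrogen-hydrogen bond forms, a carbon-carbon bond breaks, two carbon-hydrogen bonds break and two carbon-carbon single bonds become double bonds; the class of this step holds steps that start from one molecule, taken from two public data sets and computed anew, that share one pattern of such changes with it. The class takes in which changing bonds share an atom and leaves out all else in a structure; in size the members go up to 8 non-hydrogen atoms.

What does the reactant carry at these atoms? `C[CH2:5][CH2:3][C:4]([CH3:7])(N)O` is one open saturated chain of five carbon atoms. C4 bears an amino group and a hydroxyl group, and its two carbon neighbours are C7, a methyl carbon, and C3, a methylene carbon. C3 is joined to C5, a second methylene carbon, and C5 bears the terminal methyl group of the chain. H5 is one of the two hydrogens on C5, and H7 is one of the three hydrogens on C7.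

Which bonds are lost, and which one is new? C5-H5 breaks and C7-H7 breaks, and H5-H7 forms between those two hydrogens. C4-C3 breaks, which cuts the chain into two fragments: one with the two carbons C4 and C7, the other with the three carbons from C3 to the terminal methyl group.

How are the reacting atoms joined at the saddle point? They form a ring of six atoms there: C5, C3, C4, C7, H7 and H5, in that order around the ring.

What is new in the products? In `[CH2:7]=[C:4](N)O`, C4-C7 rises to a double bond, and C4 now bears the amino group, the hydroxyl group and the methylene end C7. In `[CH2:3]=[CH:5]C`, C3-C5 rises to a double bond, C3 is a methylene end, and C5 bears the methyl group and one hydrogen. H5 and H7 make up dihydrogen, `[H][H]`.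

In this class one molecule passes through the saddle point; level, geometries and harmonic frequencies: B3LYP-D3(BJ)/def2-SVP; an ideal gas, 298.15 K, 1 atm; barriers count from the minimum at the reactant end of the path. From electronic to Gibbs free energy a barrier adds three changes: zero-point energy, thermal enthalpy, and entropy times minus the temperature. For this step the calculation gives 93.1 kcal/mol in electronic energy and 84.7 kcal/mol in free energy: its correction is -8.4 kcal/mol. -1.1 kcal/mol is the entropy term by itself: translation and nearly all rotation of the single molecule carry through to the saddle point unchanged. 32 steps of the class are counted: their median correction is -7.0 kcal/mol, and four of five run from -8.3 kcal/mol to -5.2 kcal/mol; this step's correction lies under that range. A margin of 1.8 kcal/mol around the electronic barrier less 7.0 kcal/mol took in at least four in five of these steps: keep it for a further step. 93.1 kcal/mol less 7.0 kcal/mol leaves 86.1 kcal/mol; computed: 84.7 kcal/mol; the gap, 1.4 kcal/mol, lies inside the margin; the margin is the longer of that range's two sides from the median, so a step beyond the end nearer the median can still lie inside it. For steps of this kind the more reliable ωB97M-V/def2-TZVP puts the electronic barrier about 8 kcal/mol higher than B3LYP-D3(BJ)/def2-SVP does, which would make it about 101 kcal/mol for this step.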